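Notes to self on `[H]/N=[C:5](\C)[N+:4](N)(N)[O-:8]>>[H]/N=[C:5](\C)[O:8][N:4](N)N`. Start with what sits where in `[H]/N=[C:5](\C)[N+:4](N)(N)[O-:8]`. N4 carries a formal positive charge and four substituents: two amino groups, the oxide O8 with its formal negative charge, and the imine carbon C5. C5 itself holds a methyl group and is doubly bonded to an imine nitrogen that bears one hydrogen. In the product `[H]/N=[C:5](\C)[O:8][N:4](N)N` the oxygen stands between the two: C5 is bonded to O8, O8 to N4, and both formal charges are gone. N4 keeps its two amino groups, C5 keeps its methyl group and its imine nitrogen.

Reading off the bookkeeping: C5-O8 forms and N4-C5 breaks, all in the same step. The carbon group moves from nitrogen to the neighbouring oxygen. At the saddle point the reacting atoms N4, C5 and O8 form a ring of three atoms.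

The saddle point and the minima on both sides were optimised once, at B3LYP-D3(BJ)/def2-SVP; the other levels are single points on those geometries. Two questions for later use. How high is the barrier for this shift? How much does that number move when the level changes?

Convention before any energy: the level is B3LYP-D3(BJ)/def2-SVP in the gas phase and the energies are given in electronic energy, unless something else is named; a barrier is counted from the minimum at the reactant end of the path.

Shifts come ahead of the absolute values, starting with the level that keeps the basis set. The calculation finds that going from B3LYP-D3(BJ)/def2-SVP to B3LYP/def2-SVP//B3LYP-D3(BJ)/def2-SVP, in electronic energy in the gas phase, moves the barrier, counted from the minimum at the reactant end of the path, by 0.9 kcal/mol, which counts as about the same. Then the level that changes the basis set as well: the calculation finds that going from B3LYP-D3(BJ)/def2-SVP to ωB97M-V/def2-TZVP//B3LYP-D3(BJ)/def2-SVP, in electronic energy in the gas phase, moves the barrier, counted from the minimum at the reactant end of the path, by 0.8 kcal/mol, which counts as about the same.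

Now the barriers themselves, same order of levels. For the geometry's own level the calculation gives a barrier in electronic energy above the minimum at the reactant end of the path at B3LYP-D3(BJ)/def2-SVP in the gas phase that comes to 22.7 kcal/mol. The next single point gives a barrier in electronic energy above the minimum at the reactant end of the path at B3LYP/def2-SVP//B3LYP-D3(BJ)/def2-SVP in the gas phase that comes to 21.8 kcal/mol. The remaining single point gives a barrier in electronic energy above the minimum at the reactant end of the path at ωB97M-V/def2-TZVP//B3LYP-D3(BJ)/def2-SVP in the gas phase that comes to 23.4 kcal/mol.

Reaction energies get their own paragraph, again in that order. The calculation gives a reaction energy of -19.5 kcal/mol in electronic energy between the minima at the two ends of the path at B3LYP-D3(BJ)/def2-SVP in the gas phase. Next comes a reaction energy of -21.4 kcal/mol in electronic energy between the minima at the two ends of the path at B3LYP/def2-SVP//B3LYP-D3(BJ)/def2-SVP in the gas phase. The list closes with a reaction energy of -17.9 kcal/mol in electronic energy between the minima at the two ends of the path at ωB97M-V/def2-TZVP//B3LYP-D3(BJ)/def2-SVP in the gas phase.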